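At first sight the forecaster thought the acetyl dimethylaminopyridinium a very strong acylating agent. The reaction as drawn is `C[C@@H](C#CCCO)[OH:6].CN(C)c1cc[n+:9]([C:8](C)=O)cc1.CC(C)C(=O)[O-:1]>>C[C@@H](C#CCCO)[O:6][C:8](C)=O.CC(C)C(=O)[OH:1].CN(C)c1cc[n:9]cc1`. What happens here is an acyl transfer from an acyl pyridinium ion to an alcohol, with a carboxylate taking the proton. The forecaster was given the structures, the changing bonds, the method and what was asked, but no number.

In the substrate, O6 carries H6. In the acetyl dimethylaminopyridinium, C8 is bonded to N9, the ring nitrogen with the formal positive charge, and O1 of the isobutyrate has the formal negative charge. In the products, C8 is bonded to O6, the former H6 to O1, and N9 is a neutral ring nitrogen.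

In the gas phase the reactants should lie together as a tightly bound ion pair. The forecaster pictured the alcohol as well preorganised. The forecaster reasoned that the cost would lie in bending the planar acyl group toward a tetrahedral shape and in partly giving up the ion-pair attraction. The forecaster judged C8-N9 long and weak for an amide-like link. The forecaster expected a barrier that would not vanish, because the stabilised ion pair would lie deep. The secondary alcohol with its mildly withdrawing alkyne was thought to slow the attack a little.

The forecaster judged that a true tetrahedral intermediate would hardly be viable with so good a leaving group. The transition state should therefore combine attack by O6 on C8 with a clearly stretched C8-N9. The forecaster expected proton transfer to outpace formation of the carbon-oxygen bond, because an alkoxide-like oxygen would need help and the carboxylate should be a strong base in the gas phase. H6 should sit mostly on the carboxylate, with H6-O1 a little beyond a normal hydroxyl bond.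

Behind both energies and geometries stands OrbMol v2, a neural network potential. The potential imitates ωB97M-V/def2-TZVPD. A small network taught on like steps at the potential's target DFT level adjusted the electronic energies and left the geometries unchanged. Values are gas-phase electronic energy, measured from the path's first minimum; at the reactant end the molecules form one complex.

The calculation arrives at a barrier that comes to 6.0 kcal/mol. The blind forecast of 11.0 kcal/mol for the barrier was 5.0 kcal/mol too high. For the step as a whole there is a reaction energy of -16.2 kcal/mol, from the first minimum to the last, where the products lie together as one complex. A single arrangement and conformer of the partners was followed, and a lower one is not ruled out.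

Now the bonds themselves. The bond orders are Wiberg's, from GFN2-xTB. Around C8 the structure has O6-C8 with a bond order of 0.34 in the transition structure and C8-N9 with a bond order of 0.82. Around H6 stand H6-O1 with a bond order of 0.37 and O6-H6 with a bond order of 0.45.

Lengths come next. The new bond to the acyl carbon appears as O6-C8 at 1.36 Å at the end of the path and O6-C8 at 1.91 Å at the saddle point. The bond to the pyridine nitrogen appears as C8-N9 at 1.47 Å in the path's first minimum and C8-N9 at 1.53 Å in the transition structure. The guess of 1.75 Å for C8-N9 lay 0.22 Å too long.

On the proton, the bond to the alcohol oxygen shows an O6-H6 length of 0.99 Å at the path's reactant end and O6-H6 at 1.17 Å at the saddle point. The bond to the carboxylate oxygen shows H6-O1 of length 0.98 Å at the path's end and H6-O1 at 1.25 Å at the saddle point. The forecast of 1.10 Å for H6-O1 ended up 0.15 Å too short. Electronic energies hold no zero-point energy, while a hydrogen moves in this step. The drawing leaves out a hydrogen bond from a hydroxyl hydrogen that stays on its atom to an oxygen (two bonds from O1), present at all three points. The path ends with the pyridine off the carbon, and a shallow adduct in between cannot be ruled out at the reference level.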